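Look at what you are given: `CC(C)C[C@H:5]1[CH2:1][C:4](=O)[CH2:7]1>>CC(C)C[CH:5]=[CH2:7].O=[C:4]=[CH2:1]`. What sits on the reacting atoms? The ring of `CC(C)C[CH:5]1[CH2:1][C:4](=O)[CH2:7]1` holds four carbons: C4 carries the carbonyl oxygen, C1 and C7 are the methylene groups on either side of it, and C5, across the ring from C4, bears one hydrogen and an isobutyl group. As drawn, from left to right, this step is a [2+2] cycloreversion of a cyclobutanone to a ketene and an alkene. Which bonds change? C1-C5 and C7-C4 break, two ring bonds that share no atom. C1-C4 rises to a double bond in the ketene `[CH2:1]=[C:4]=O`, where C4 now bears two double bonds and C1 is a terminal methylene. C5-C7 rises to a double bond in the alkene `[CH2:7]=[CH:5]CC(C)C`, where the isobutyl group stands on C5 and C7 is the methylene end. Geometries from B3LYP-D3(BJ)/def2-SVP; on them electronic energies in the gas phase, barriers from the reactant at its lowest located minimum. This step's barrier is 46.9 kcal/mol at B3LYP/def2-SVP and 45.6 kcal/mol at B3LYP-D3(BJ)/def2-SVP: it moves by -1.3 kcal/mol. The class's own record, 44 steps computed alike: a median move of -0.8 kcal/mol, eight of ten from -1.3 kcal/mol to -0.3 kcal/mol: this step lies at the lower edge of that span. With the median of the class added, the barrier at B3LYP/def2-SVP met the one at B3LYP-D3(BJ)/def2-SVP within 0.5 kcal/mol in eight of ten or more of the counted steps; the same sum and allowance serve for a next step computed alike. For this step the sum of 46.9 kcal/mol and the median is 46.1 kcal/mol; the barrier at B3LYP-D3(BJ)/def2-SVP is 45.6 kcal/mol, 0.5 kcal/mol away, within the allowance; without the median the distance is 1.3 kcal/mol. This step belongs to the 44 steps counted.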